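On the left of `O=[C:9]1[CH:7]=[C:4](C(F)F)[C@@H:3]1Cl>>O=[C:9]=[CH:7]/[C:4](C(F)F)=[CH:3]\Cl` sits a four-membered ring of carbons. C9 is the carbonyl carbon, with its oxygen double-bonded outside the ring. C3 is its neighbour on one side: a ring carbon with one hydrogen and a chlorine, and the drawing fixes its configuration. C7 is the neighbour on the other side, and it has one hydrogen. C4 is the fourth ring carbon, double-bonded to C7 and single-bonded to C3, and it carries the difluoromethyl group. So the chlorine and the difluoromethyl group stand on adjacent ring carbons, and the carbonyl carbon stands next to the carbon with the chlorine.

Now look at the right-hand side. The ring is gone, and the chain runs from the oxygen through C9, C7 and C4 to C3, with the difluoromethyl group still on C4 and the chlorine still on C3. C9-C3, the ring bond between the carbonyl carbon and the chlorine-bearing carbon, breaks. No atom picks up a new neighbour. C9-C7 rises to a double bond, so C9 ends up double-bonded to both the oxygen and C7, and the product is a ketene. C4-C3 rises to a double bond as well, which leaves C3 at the end of the chain with its hydrogen and its chlorine. C7-C4 drops to a single bond.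

How high is the saddle point between the ring and the open chain?

Each number in a solvent rests on single points at the gas-phase geometries, in electronic energy at B3LYP-D3(BJ)/def2-SVP, and is set against the gas phase; the barrier is counted from the minimum at the reactant end of the path; up to 0.5 kcal/mol counts as about the same. For this ring opening the calculation finds a barrier of 32.3 kcal/mol in the gas phase. The bond that breaks on this path is C9-C3, the ring bond between the carbonyl carbon and the carbon with the chlorine. For acetonitrile, the conductor-like model raises the barrier by 1.2 kcal/mol; SMD raises it by 1.8 kcal/mol. For toluene, the conductor-like model raises the barrier by 0.7 kcal/mol; SMD raises it by 1.3 kcal/mol. C4 keeps the difluoromethyl group from start to end, and C3 keeps the chlorine. Between the two solvents in the conductor-like model the barrier differs by 0.5 kcal/mol, which counts as about the same. Charges are IAO charges. The labelled atoms are the ring carbons C9, C7, C4 and C3 as drawn: C9-C3 breaks, C9-C7 and C4-C3 rise to double bonds, and C7-C4 drops to a single bond. The labelled atoms bear 0.23 e more charge, whatever its sign, at the transition state than at the reactant end of the path. Of every 100 steps computed alike whose labelled atoms bear over 0.10 e more charge, signs aside, at the transition state, acetonitrile in the conductor-like model lowers the barrier in 64, leaves it about the same in 20 and raises it in 16: this step is one of the 16 with the higher barrier; in SMD acetonitrile raises this step's barrier.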